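`Fc1ccc(/[CH:5]=[S+:1]/[O-:3])cc1.CS[CH:4]=[CH2:2]`

Two of the reacting carbons carry substituents: C5 bears a para-fluorophenyl group and one hydrogen, C4 bears a methylthio group and one hydrogen, and C2 is a methylene end. The reaction as drawn is `Fc1ccc(/[CH:5]=[S+:1]/[O-:3])cc1.CS[CH:4]=[CH2:2]>>CS[C@@H:4]1[C@@H:5](c2ccc(F)cc2)[S:1][O:3][CH2:2]1`. As drawn, from left to right, this step is a 1,3-dipolar cycloaddition of a sulfine (a thiocarbonyl oxide) to an alkene. This sulfine has two forms, and this step starts from the one with the larger group on carbon across from the oxygen; its barrier and reaction energy count from that form alone.

The sulfine `[O-:3]/[S+:1]=[CH:5]/c1ccc(F)cc1` carries a formal positive charge on S1 and a formal negative charge on O3, and a double bond joins C5 to S1. Its partner, methyl vinyl sulfide `[CH2:2]=[CH:4]SC`, has a double bond between C4 and C2, with the sulfur of the methylthio group attached directly at C4. The new bond C5-C4 links the carbon bearing the aryl group to the carbon bearing that sulfur, and the new bond O3-C2 links the oxygen to the methylene end. C5-S1 drops to a single bond, and C4-C2 drops to a single bond. The product `CS[C@H:4]1[CH2:2][O:3][S:1][C@@H:5]1c1ccc(F)cc1` has no formal charges and is a five-membered ring running S1, O3, C2, C4, C5. The methylthio group and the para-fluorophenyl group stand on the neighbouring ring carbons C4 and C5, each drawn as a stereocentre.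

Every structure stays as optimised in the gas phase; a solvent model changes the energy alone; as its zero a barrier has the separated molecules; every barrier here is an electronic energy at B3LYP-D3(BJ)/def2-SVP. In the gas phase this step's barrier is 9.3 kcal/mol; in a conductor-like polarizable continuum model of acetonitrile it is 12.8 kcal/mol, and the shift is +3.5 kcal/mol. With 492 steps of this class counted, this change of medium moves the barrier by +2.5 kcal/mol in the median; +1.2 kcal/mol to +3.6 kcal/mol covers eight of ten steps; this step, itself counted, lies within that span. If a further step of this class is in question, the estimate of the barrier in the conductor-like model of acetonitrile is the value in the gas phase plus 2.5 kcal/mol, in most cases within 1.3 kcal/mol, the span's greatest distance from the median; that margin is on the change of medium alone; with 1.3 kcal/mol of margin on 2.5 kcal/mol, eight cases of ten share the sign of the shift, while its size runs from +1.2 kcal/mol to +3.6 kcal/mol. Worked through for this step, 9.3 kcal/mol plus 2.5 kcal/mol equals 11.8 kcal/mol; the calculation in the conductor-like model of acetonitrile gives 12.8 kcal/mol; the two lie 1.0 kcal/mol apart, inside the margin; the barrier in the gas phase, left as it is, lies 3.5 kcal/mol from the value computed in the conductor-like model of acetonitrile.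

How often such an estimate holds was counted on some computed cases of the class; for further cases it may hold less often.

This step's numbers are for its exo transition state. The def2-SVP basis is too small for the bonds of oxidised sulfur. With the geometries unchanged, a better level, ωB97M-V/def2-TZVP, gives this step a gas-phase barrier of 21.2 kcal/mol.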